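Let us begin with what the board holds: the two dienes `C/[CH:5]=[CH:4]/[CH:1]=[CH2:6]` and `O=[N+]([O-])/[CH:5]=[CH:4]/[CH:1]=[CH2:6]`, and the dienophile `O=C1NC(=O)[CH:8]=[CH:9]1`. The methyl group stands on C5 of one diene, the nitro group on C5 of the other. At the opposite end of each diene, C6 is a methylene end with no group on it. In the dienophile, C8 and C9 share the double bond, and each is bonded to a carbonyl carbon of a ring of five atoms.

Drawn out for the methyl member, the step is `C/[CH:5]=[CH:4]/[CH:1]=[CH2:6].O=C1NC(=O)[CH:8]=[CH:9]1>>C[C@H:5]1[CH:4]=[CH:1][CH2:6][C@H:9]2C(=O)NC(=O)[C@@H:8]12`. Two bonds form, C5-C8 and C6-C9, and a new ring closes. C1-C4 rises to a double bond, while C4-C5, C1-C6 and C9-C8 each drop to a single bond. The group we vary stands on C5, an atom that gains a bond.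

From these structures the forecaster reasoned that the carbonyl groups would pull electron density from C8 and C9. It reasoned that the diene would supply electrons and the dienophile would accept them. The forecaster expected the methyl group to push density into its diene and tighten the match. The forecaster expected the nitro group to drain density from its diene. It reasoned that two electron-poor partners would then have to approach each other. The forecaster concluded that the methyl member would have the lower barrier and guessed how wide the gap would be.

The setting, unless another is named: electronic energy, ωB97M-V/def2-TZVP//B3LYP-D3(BJ)/def2-SVP, the gas phase, with a barrier measured from the separated molecules. The blind forecast that the methyl member would have the lower barrier holds: the barrier in electronic energy above the separated molecules at ωB97M-V/def2-TZVP//B3LYP-D3(BJ)/def2-SVP in the gas phase for the methyl member, 11.1 kcal/mol, is lower than that for the nitro member, 14.4 kcal/mol.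

Now the gap itself. In the calculation, the barrier in electronic energy above the separated molecules at ωB97M-V/def2-TZVP//B3LYP-D3(BJ)/def2-SVP in the gas phase of the nitro member lies 3.3 kcal/mol above that of the methyl member. The blind forecast of 4.0 kcal/mol for the gap by which the methyl member would lie below the other, both barriers taken in electronic energy above the separated molecules at ωB97M-V/def2-TZVP//B3LYP-D3(BJ)/def2-SVP in the gas phase, came out 0.7 kcal/mol too large, which counts as a hit.

Next we go to the transition states and take the new bonds one at a time. We start at the carbon that bears the group, with C5-C8. The optimised structures have a C5-C8 distance of 2.34 Å at the transition state of the methyl member and a C5-C8 distance of 2.31 Å at the transition state of the nitro member.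

Then we walk to the other end of the diene, to C6-C9, and we want the charges on the reacting carbons as well. Charges are IAO charges and bond orders are Wiberg bond orders in the IAO basis, at B3LYP-D3(BJ)/def2-SVP. The two members are about the same in the C6-C9 distance, the charge on C5 and the charge on C9, all at the transition state.

The dienophile carbon that meets C5 is our next stop, and here the charge on C8 at the transition state of the nitro member, -0.18 e, is more positive than that at the transition state of the methyl member, -0.21 e.

How evenly do the two new bonds stand in each structure? C5-C8 at the transition state of the methyl member, 2.34 Å, is longer than C6-C9, 2.20 Å, and C6-C9 at the transition state of the nitro member, 2.22 Å, is shorter than C5-C8, 2.31 Å.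

Where along the path do these structures sit? The transition state is early in both members.

And where does the step end? The reaction energy in electronic energy between the separate, relaxed molecules of the two sides at ωB97M-V/def2-TZVP//B3LYP-D3(BJ)/def2-SVP in the gas phase for the nitro member, -48.7 kcal/mol, is lower than that for the methyl member, -47.4 kcal/mol.

One more look at the two barriers, and we stop. The barrier in electronic energy above the separated molecules at B3LYP-D3(BJ)/def2-SVP in the gas phase for the methyl member, 4.4 kcal/mol, is lower than that for the nitro member, 7.3 kcal/mol.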